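What barrier does the step `FC(F)[CH2:1][OH:3].Clc1ccc([N:6]=[CH2:8])cc1>>FC(F)[CH:1]=[O:3].Clc1ccc([NH:6][CH3:8])cc1` face, and what does its transition state look like?

On seeing the structures the forecaster thought that the substituents would pull in opposite directions. The forecaster reasoned that the difluoromethyl group next to C1 would make the hydroxyl proton more acidic and ease its passage to N6, but that the same group would hinder the departure of H1 from C1. The chloro-substituted aryl ring on N6 was thought to make N6 less basic and to spread developing negative character into the ring. The forecaster judged that the imine would be a somewhat weaker hydride acceptor than its protonated form would be. The forecaster reasoned that a step with no catalyst and no charge-stabilizing medium would need a barrier of the order that uncatalysed bimolecular transfers of two hydrogens require. The forecaster pictured H1 roughly midway between two carbons, since a transfer between them should be nearly symmetric. The bond from H1 to C1 should be slightly shorter than the bond from H1 to C8, since C8 would still be partly planar. The forecaster concluded that the transition state would be central between reactants and products.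

As drawn, from left to right, this step is an uncatalysed transfer of two hydrogens from an alcohol to an imine.

In the calculation, partner A is `[OH:3][CH2:1]C(F)F`, which bears C1, O3, H1 and H3, and partner B is `[CH2:8]=[N:6]c1ccc(Cl)cc1`, which bears N6 and C8. As drawn, H1-C1 and O3-H3 break, H1-C8 and H3-N6 form, C1-O3 rises to a double bond and C8-N6 drops to a single bond.

Start with the hydrogen that moves between the two carbons. The calculation opens with H1-C1 measuring 1.11 Å at the reactant end of the path. Next comes H1-C1 measuring 1.26 Å at the transition state. The forecast of 1.36 Å for H1-C1 proved 0.10 Å too long, which counts as a hit. The other bond to H1 stands beside it, with H1-C8 measuring 1.53 Å. The forecast of 1.42 Å for H1-C8 proved 0.11 Å too short. The path closes with H1-C8 measuring 1.11 Å at the product end of the path.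

Turning to H3, the calculation starts from O3-H3 measuring 0.99 Å at the reactant end of the path. The optimised structure then has O3-H3 measuring 1.42 Å at the transition state alongside H3-N6 measuring 1.12 Å. At its end stands H3-N6 measuring 1.01 Å at the product end of the path.

Which motions make up the crossing itself? The optimised structure has a single imaginary frequency of 927i cm-1. Of the stretching of the four forming and breaking bonds in the imaginary mode, O3-H3 makes up 35%; of the stretching of the four forming and breaking bonds in the imaginary mode, H1-C8 makes up 31%.

Now to the energies: unless the sentence names something else, read every energy as electronic energy at ωB97M-V/def2-TZVP on geometries from B3LYP-D3(BJ)/def2-SVP in the gas phase and every barrier as measured from the separated molecules. The step as a whole carries a -3.0 kcal/mol reaction energy in electronic energy between the separate, relaxed molecules of the two sides at ωB97M-V/def2-TZVP//B3LYP-D3(BJ)/def2-SVP in the gas phase. How high is the climb on the way there? One value is a barrier that comes to 16.0 kcal/mol in electronic energy above the separated molecules at B3LYP-D3(BJ)/def2-SVP in the gas phase. The second value is a barrier that comes to 28.3 kcal/mol in electronic energy above the separated molecules at ωB97M-V/def2-TZVP//B3LYP-D3(BJ)/def2-SVP in the gas phase. The blind forecast of 34.0 kcal/mol for the barrier in electronic energy above the separated molecules at ωB97M-V/def2-TZVP//B3LYP-D3(BJ)/def2-SVP in the gas phase proved 5.7 kcal/mol too high.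

What does each molecule pay on the way up? The electronic distortion energy of partner A at B3LYP-D3(BJ)/def2-SVP in the gas phase, 68.9 kcal/mol, is larger than that of partner B, 6.9 kcal/mol. Against this the calculation sets an electronic interaction energy of -59.9 kcal/mol between the two distorted partners at the transition state at B3LYP-D3(BJ)/def2-SVP in the gas phase. For the frontier orbitals, the gap from the HOMO of partner B to the LUMO of partner A at B3LYP-D3(BJ)/def2-SVP, 7.8 eV, is larger than the gap from the HOMO of partner A to the LUMO of partner B at B3LYP-D3(BJ)/def2-SVP, 6.5 eV.

How far have the bonds come at the top of the climb? Here charges are IAO charges and bond orders are Wiberg bond orders in the IAO basis, at B3LYP-D3(BJ)/def2-SVP. Around H1 the calculation has a bond order of 0.59 for H1-C1 at the transition state and a bond order of 0.32 for H1-C8. Around H3 it has a bond order of 0.25 for O3-H3 and a bond order of 0.63 for H3-N6. H1-C1 has covered 37% of the way to its product bond order, and H1-C8 has covered 34% of the way to its product bond order. O3-H3 has covered 69% of the way to its product bond order, and H3-N6 has covered 68% of the way to its product bond order. Over all four bonds, on average the four forming and breaking bonds stand at 52% of their change in bond order, and the structure has a synchronicity of 0.79 at the transition state. The blind forecast that the transition state would be central holds: this is a central transition state.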